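How far has the new carbon-carbon bond come at the saddle point of this step, and what does reaching that point cost?

Start from the drawing: `N#CC[C:7](CC#N)=[N+:5]([O-])[O-].COC[CH:8]=[O:1]>>COC[C@H:8]([C:7](CC#N)(CC#N)[N+:5](=O)[O-])[O-:1]`. The step drawn here, read from left to right, is an addition of a nitronate to an aldehyde, the carbon-carbon step of the Henry reaction. Partner A is `N#CC[C:7](CC#N)=[N+:5]([O-])[O-]`, which bears N5 and C7, and partner B is `COC[CH:8]=[O:1]`, which bears O1 and C8.

Reading the structures, C7 carries two arms, each a methylene with a cyano group, and a double bond to N5. N5 bears two oxygens, each drawn with a formal negative charge. C8 is the aldehyde carbon, double-bonded to O1, and it carries a methoxymethyl group. One bond forms, C7-C8. On the product side, C7-N5 drops to a single bond, one N5-O bond rises to a double bond and C8-O1 drops to a single bond, and O1 ends up with a formal negative charge.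

Open points for my notes: which partner gives the electrons, where on the path the saddle point lies, and what each partner pays to get into shape.

Electrons first, from the frontier orbitals of the two partners. The gap from the HOMO of partner A to the LUMO of partner B at B3LYP-D3(BJ)/ma-def2-SVP (with p functions on hydrogen), 4.2 eV, is smaller than the gap from the HOMO of partner B to the LUMO of partner A at B3LYP-D3(BJ)/ma-def2-SVP (with p functions on hydrogen), 6.8 eV.

Now the saddle point itself. The optimised structure has a single imaginary frequency of 349i cm-1, and it has a C7-C8 distance of 1.95 Å at the transition state, against a C7-C8 distance of 1.67 Å at the product end of the path.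

Next, how far have C7-C8, C7-N5 and C8-O1 moved? Bond orders are Wiberg bond orders in the IAO basis and charges are IAO charges, at B3LYP-D3(BJ)/ma-def2-SVP (with p functions on hydrogen). The saddle point carries a C7-C8 bond order of 0.51 at the transition state, a C7-N5 bond order of 1.07 and a C8-O1 bond order of 1.42. C7-C8 stands at 63% of its change in bond order, and the transition state is late. The path runs in one stage.

What happens to the charges on the reacting carbons? The calculation has C7 with a charge of -0.04 e at the reactant end of the path, against C7 with a charge of 0.00 e at the transition state. On the aldehyde side, it has C8 with a charge of 0.27 e at the reactant end of the path, against C8 with a charge of 0.18 e at the transition state.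

On to energies. Unless something else is named, barriers are counted from the complex of the two partners and given in electronic energy, in a conductor-like polarizable continuum model of dimethyl sulfoxide, at ωB97M-V/def2-TZVP//B3LYP-D3(BJ)/ma-def2-SVP (with p functions on hydrogen); the geometries were optimised in that medium too.

How high is the step? The climb comes out as a 6.9 kcal/mol barrier above the complex of the two partners, in electronic energy at ωB97M-V/def2-TZVP//B3LYP-D3(BJ)/ma-def2-SVP (with p functions on hydrogen) in a conductor-like polarizable continuum model of dimethyl sulfoxide.

What does it take to bend each partner into shape? The electronic distortion energy of partner B at B3LYP-D3(BJ)/ma-def2-SVP (with p functions on hydrogen) in a conductor-like polarizable continuum model of dimethyl sulfoxide, 17.5 kcal/mol, is larger than that of partner A, 9.4 kcal/mol. Paying against that cost is an electronic interaction energy of -24.9 kcal/mol between the two distorted partners at the transition state at B3LYP-D3(BJ)/ma-def2-SVP (with p functions on hydrogen) in a conductor-like polarizable continuum model of dimethyl sulfoxide.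

Where does the step end? Its last number is a reaction energy that comes to 2.8 kcal/mol between the minima at the two ends of the path, in electronic energy at ωB97M-V/def2-TZVP//B3LYP-D3(BJ)/ma-def2-SVP (with p functions on hydrogen) in a conductor-like polarizable continuum model of dimethyl sulfoxide.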